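Let us start with what is on the board: `Clc1ccccc1[C:5]#[N+:8][O-:4].C[C:6]#[C:1]C=O>>C[c:6]1[o:4][n:8][c:5](-c2ccccc2Cl)[c:1]1C=O`. C5 carries an aryl ring with a chlorine on the ring carbon next to the point of attachment, and C5 is triply bonded to N8, which bears O4. On the other molecule, C1 carries the aldehyde group and C6 carries the methyl group, with a triple bond between those two carbons.

As drawn, from left to right, this step is a 1,3-dipolar cycloaddition of a nitrile oxide to an alkyne.

Two bonds form, C5-C1 and O4-C6. The product carries a new ring through O4, N8, C5, C1 and C6, with the methyl group on C6 and the aldehyde group on C1.

How high a climb should we write down for this? The forecaster reasoned that the aldehyde group would lower the empty orbital of the alkyne and that this would narrow the frontier gap and hold the barrier down. It judged the chlorine on the aryl ring a secondary effect. The forecaster also expected a strongly negative reaction energy. A triple bond and the dipole would give way to a new heterocycle with two new bonds, and conjugation with the aldehyde group should add a little further stabilization.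

Now we need a common footing. The setting, unless another is named: electronic energy, ωB97M-V/def2-TZVP//B3LYP-D3(BJ)/def2-SVP, the gas phase, with a barrier measured from the separated molecules. For the saddle point, the calculation places us at a barrier of 11.2 kcal/mol in electronic energy above the separated molecules at ωB97M-V/def2-TZVP//B3LYP-D3(BJ)/def2-SVP in the gas phase. The blind forecast of 13.0 kcal/mol for the barrier in electronic energy above the separated molecules at ωB97M-V/def2-TZVP//B3LYP-D3(BJ)/def2-SVP in the gas phase proved 1.8 kcal/mol too high, which counts as a hit.

We now walk along the kinds of energy on the board. First we write a barrier of 12.0 kcal/mol in electronic energy with zero-point energy above the separated molecules at ωB97M-V/def2-TZVP//B3LYP-D3(BJ)/def2-SVP in the gas phase. Beside it goes a barrier of 11.5 kcal/mol in enthalpy above the separated molecules at ωB97M-V/def2-TZVP//B3LYP-D3(BJ)/def2-SVP in the gas phase.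

The free energy of activation is the difference in Gibbs free energy between the saddle point and the starting molecules, the quantity that enters the rate of the step. The next entry on our ladder is a barrier of 25.8 kcal/mol in free energy (harmonic, 1 atm) above the separated molecules at ωB97M-V/def2-TZVP//B3LYP-D3(BJ)/def2-SVP in the gas phase. At B3LYP-D3(BJ)/def2-SVP in the gas phase, free energy (harmonic, 1 atm) in place of electronic energy raises the barrier, counted from the separated molecules, by 14.6 kcal/mol. A different handling of the low modes gives a barrier of 25.9 kcal/mol in free energy (low modes after Grimme, 1 atm) above the separated molecules at ωB97M-V/def2-TZVP//B3LYP-D3(BJ)/def2-SVP in the gas phase. The standard state comes next, and we write a barrier of 23.9 kcal/mol in free energy (harmonic, 1 M) above the separated molecules at ωB97M-V/def2-TZVP//B3LYP-D3(BJ)/def2-SVP in the gas phase. For the final entry on this ladder, we keep that standard state and write a barrier of 24.0 kcal/mol in free energy (low modes after Grimme, 1 M) above the separated molecules at ωB97M-V/def2-TZVP//B3LYP-D3(BJ)/def2-SVP in the gas phase.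

Now for where the step leads. The path ends with a reaction energy of -70.2 kcal/mol in electronic energy between the minima at the two ends of the path at B3LYP-D3(BJ)/def2-SVP in the gas phase. Our second entry is a reaction energy of -78.0 kcal/mol in electronic energy between the minima at the two ends of the path at ωB97M-V/def2-TZVP//B3LYP-D3(BJ)/def2-SVP in the gas phase. The calculation also finds a reaction energy of -88.6 kcal/mol in electronic energy between the separate, relaxed molecules of the two sides at ωB97M-V/def2-TZVP//B3LYP-D3(BJ)/def2-SVP in the gas phase. For this reaction energy, the blind forecast of -72.0 kcal/mol for the reaction energy in electronic energy between the separate, relaxed molecules of the two sides at ωB97M-V/def2-TZVP//B3LYP-D3(BJ)/def2-SVP in the gas phase proved 16.6 kcal/mol too high.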